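`O=[S:9]1(=O)[CH2:2][CH:8]=[CH:4][C@@H:3]1Cc1ccccc1`

Two oxygen atoms sit on the sulfur S9, a benzyl group sits on C3, and C2, the other carbon bonded to S9, is a methylene group: these are the groups on or next to the reacting atoms in `O=[S:9]1(=O)[CH2:2][CH:8]=[CH:4][C@@H:3]1Cc1ccccc1>>O=[S:9]=O.c1ccc(C/[CH:3]=[CH:4]/[CH:8]=[CH2:2])cc1`. The starting material is a five-membered ring of S9, C2, C8, C4 and C3, with one carbon-carbon double bond, between C8 and C4. C3 is a stereocentre, bearing one hydrogen, S9, C4 and the methylene carbon of the benzyl group. That methylene carbon stands between C3 and the phenyl ring, and the phenyl ring shares no atom with the five-membered ring. The right-hand side holds two molecules, sulfur dioxide `O=[S:9]=O` and the open-chain diene `[CH2:2]=[CH:8]/[CH:4]=[CH:3]/Cc1ccccc1`. The sulfur leaves with both of its oxygens, and this requires that two carbon-sulfur bonds break, C2-S9 and C3-S9. The four carbons left behind, C2, C8, C4 and C3, already form an unbroken chain, so no new bond between separate atoms is needed. What differs among them is the place of the double bonds: the reactant has one in the middle of the chain, and the diene has one at each end. The benzyl group ends up on C3, a terminal carbon of the diene chain, and C2 becomes a methylene end. C3 changes from a stereocentre in the reactant to a doubly bonded carbon in the diene, and the double bond between C3 and C4 is drawn trans, with the benzyl methylene carbon and C8 on opposite sides. The drawings fix all of this and leave one question open: how high is the barrier to losing sulfur dioxide from the ring?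

No structure was relaxed in a solvent: each number there rests on single points at the gas-phase geometries and is set against the gas phase; energies are electronic, at B3LYP-D3(BJ)/def2-SVP, the barrier counted from the minimum at the reactant end of the path; 0.5 kcal/mol or less counts as about the same. For this loss of sulfur dioxide, the calculation finds a barrier of 19.4 kcal/mol in the gas phase. Acetonitrile raises the barrier by 0.5 kcal/mol in the conductor-like model and raises it by 0.4 kcal/mol in SMD: both count as about the same as in the gas phase. Toluene raises the barrier by 0.3 kcal/mol in the conductor-like model and raises it by 0.1 kcal/mol in SMD: both count as about the same as in the gas phase. In the conductor-like model the barrier comes out about the same in acetonitrile and in toluene: 0.2 kcal/mol apart. Charges are IAO charges. The labelled atoms are the sulfur S9 and the four ring carbons C2, C3, C4 and C8 of the reactant: C2-S9 and C3-S9 break, C2-C8 and C4-C3 rise to double bonds, and C8-C4 drops to a single bond. At the transition state the labelled atoms bear 0.60 e less charge, signs aside, than at the reactant end of the path. Take 100 steps computed alike whose labelled atoms bear over 0.10 e less charge, signs aside, at the transition state: acetonitrile in the conductor-like model lowers the barrier in 30 of them, leaves it about the same in 35 and raises it in 35; this step is among the 35 with about the same barrier; in SMD acetonitrile leaves this step's barrier about the same. With the geometries unchanged, a better level, ωB97M-V/def2-TZVP, gives this step a gas-phase barrier of 31.8 kcal/mol.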